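`C[SiH:3](C)[O:7]/[C:1](C(F)(F)F)=[CH:6]\[C:4](c1ccccn1)=[O:8]`

O8-Si3 has to form and O7-Si3 has to break in `C[SiH:3](C)[O:7]/[C:1](C(F)(F)F)=[CH:6]\[C:4](c1ccccn1)=[O:8]>>C[SiH:3](C)[O:8]/[C:4](c1ccccn1)=[CH:6]\[C:1](C(F)(F)F)=[O:7]`. As drawn, from left to right, this step is a 1,5-shift of a silyl group between the two oxygens of a silyl enol ether of a 1,3-dicarbonyl compound. In the reactant, Si3 carries two methyl groups and one hydrogen, and its fourth bond goes to O7. O7 is the enol ether oxygen, bonded to C1. C1 bears a trifluoromethyl group and stands in a double bond to C6, a carbon with one hydrogen. C6 is bonded to C4, the carbonyl carbon of the reactant, which has a double bond to O8 and a single bond to a pyridine ring. That six-membered ring of five carbons and one nitrogen is attached through the carbon next to its nitrogen. The two oxygens are linked by the chain through C1, C6 and C4, and the drawing places O7 and C4 on the same side of the C6-C1 double bond. The silicon exchange is tied to four changes along that chain. C4-C6 rises to a double bond, and C1-O7 rises to a double bond. O8-C4 drops to a single bond, and C6-C1 drops to a single bond. New in the product are a carbonyl group at C1, which now bears O7 and the trifluoromethyl group, and a silyl enol ether at C4, where O8 holds Si3 and the pyridine ring stays attached. O8 and C1 stand on the same side of the new C4-C6 double bond. Barriers from the reactant at its lowest located minimum, in electronic energy, in the gas phase, on geometries optimised at B3LYP-D3(BJ)/def2-SVP. From B3LYP/def2-SVP to B3LYP-D3(BJ)/def2-SVP this step's barrier goes from 9.1 kcal/mol to 9.3 kcal/mol: by +0.2 kcal/mol. For that change the class's median is -0.3 kcal/mol over 49 steps computed alike; eight of ten lie between -0.8 kcal/mol and +0.5 kcal/mol; this step lies inside that span. The class's median move, -0.3 kcal/mol, is small: what counts on a next step of this class computed alike is the allowance: the barrier at B3LYP/def2-SVP with the median added came within 0.8 kcal/mol of the barrier at B3LYP-D3(BJ)/def2-SVP in eight of ten or more of these steps. For this step too the sum came within the allowance: 8.8 kcal/mol, 0.5 kcal/mol from its barrier at B3LYP-D3(BJ)/def2-SVP.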